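Student: What would somebody who sees only the two drawn sides of `C=[CH:3][C:9](=[O:2])[CH2:1][C:5](N)=[O:8]>>[O+:2]#[C-:9].C=[CH:3][O:8][C:5](N)=[CH2:1]` say about its saddle point, and how high does the barrier come out?

Tutor: The forecaster thought at once of carbon monoxide leaving a keto amide. Before I retell that, read the drawing yourself. In the reactant `C=[CH:3][C:9](=[O:2])[CH2:1][C:5](N)=[O:8]` the ketone carbon C9 carries O2 and sits between the vinyl carbon C3 and the methylene carbon C1. C1 is bonded to the amide carbon C5, and C5 carries O8 and the amino group. On the product side stand `[O+:2]#[C-:9]` and `C=[CH:3][O:8][C:5](N)=[CH2:1]`. Between the two drawings C9-C3 breaks and C1-C9 breaks, while C3-O8 forms. C5-O8 drops to a single bond, C1-C5 rises to a double bond, and C9-O2 rises to a triple bond. The reacting atoms C1, C9, C3, O8 and C5 make up a ring of five atoms at the transition state.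

Now the forecast. The forecaster reasoned that cutting two carbon-carbon bonds at one carbon should cost a great deal. It reasoned that the vinyl carbon has no leaving group and nothing to invite attack, and that the amide oxygen should be a weak nucleophile. The forecaster thought the amino group would help somewhat by pushing electron density toward that oxygen. It expected the gain from making carbon monoxide to arrive mostly beyond the saddle point, so the barrier should be high. On the geometry, the forecaster expected C9-C3 to be substantially stretched and expected C3-O8 to be still long. On the position, the forecaster judged that the transition state would be central.

Next comes what stands behind the numbers.

The energies are electronic energies at B3LYP-D3/TZVP in the gas phase, each side as the set optimised it, each molecule on its own: the energies and the saddle point come from the RGD1 data set, which assigned the saddle point to this reaction with a trained classifier and reports no path followed from it at a DFT level. Ours are the bond orders (Wiberg, IAO basis) and the IAO charges, at B3LYP-D3(BJ)/def2-SVP on the set's geometries.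

Look at the ring of five atoms. The saddle point shows lengths of 1.52 Å for C3-O8 and 1.67 Å for C9-C3 and 2.14 Å for C1-C9 at the transition state. On the two bonds at the ketone carbon: the bond order of C9-C3 at the transition state, 0.74, is larger than that of C1-C9, 0.34. The new bond to oxygen appears as C3-O8 with a bond order of 0.76 at the transition state. How far has each of the three come in its own change? C3-O8 stands at 74% of its change in bond order, C9-C3 stands at 28% of its change in bond order, and C1-C9 stands at 64% of its change in bond order. For the two carbon-carbon bonds the calculation adds that at the transition state, C9-C3 is less advanced than C1-C9. Over all three, on average the three forming and breaking bonds stand at 55% of their change in bond order at the transition state. The remaining bonds of the ring show C5-O8 with a bond order of 1.19 and C1-C5 with a bond order of 1.36, and the departing carbonyl has C9-O2 with a bond order of 2.10.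

Now the energies. The calculation gives a barrier above the reactant that comes to 89.9 kcal/mol. For the two sides it gives a reaction energy that comes to 42.6 kcal/mol. The way back then has a 47.3 kcal/mol reverse barrier above the separate products.

That leaves the verdicts, item by item. On the height: the blind forecast of 55.0 kcal/mol for the barrier came out 34.9 kcal/mol too low. On the bond to oxygen: the blind forecast of 2.00 Å for C3-O8 at the transition state came out 0.48 Å too long. On the bond from the ketone carbon to the vinyl carbon: the forecast of 2.10 Å for C9-C3 came out 0.43 Å too long. On the position of the saddle point: the blind forecast that the transition state would be central holds: the transition state is central.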